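Seeing the aminoketone `C[CH2:2][C:5](=[O:3])[CH2:6][NH:1]C` and its three products, the forecaster pictured the carbonyl carbon C5 leaving with its oxygen while the amine hydrogen H1 travels across to the ethyl carbon C2. As drawn, N1-H1 breaks, C2-C5 breaks, C6-C5 breaks, and C2-H1 forms. The products are `[C-]#[O+]`, `C=NC` and `CC`.

How high should the barrier be? The forecaster reasoned that two strong carbon-carbon bonds to the carbonyl carbon would have to give way with scant compensation from new bonding. It reasoned that the only new bond would come slowly, since the hydrogen would have to reach a carbon that was only then becoming ready to take it. The methyl group on nitrogen and the alkyl group on C2 were thought to help only slightly. The forecaster concluded that the climb would be of the size it associated with thermal loss of carbon monoxide without radical intermediates.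

Which of the two carbon-carbon bonds should be stretched further? The forecaster thought that the cleavage of C2-C5 would be coupled to the hydrogen transfer, so that this bond should be the more stretched of the two. It reasoned that C6-C5 would get less assistance, since the imine would form only as N1 gives up H1, and it expected that distance to stay somewhat shorter.

Where on the way from reactant to products should the saddle point lie? The forecaster pictured the breaking bonds partly gone and the hydrogen in flight, and it guessed a position roughly midway.

Now the calculation, beginning with the geometry. The optimised reactant has C2-C5 at 1.52 Å at the reactant end of the path and C6-C5 at 1.54 Å. At the saddle point the ring of N1, C6, C5, C2 and H1 shows C2-C5 at 2.31 Å at the transition state. On this distance, the forecast of 2.20 Å for C2-C5 came out 0.11 Å too short, which counts as a hit. The other bond to the carbonyl carbon appears with C6-C5 at 2.05 Å. The forecast of 2.02 Å for C6-C5 came out 0.03 Å too short, which counts as a hit.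

What is the hydrogen doing? It sits between its two partners, with N1-H1 at 1.22 Å and C2-H1 at 1.47 Å. The saddle point carries a single imaginary frequency of 1210i cm-1. Within that mode, C2-H1 makes up 53% of the stretching of the four forming and breaking bonds in the imaginary mode, and N1-H1 makes up 45% of the stretching of the four forming and breaking bonds in the imaginary mode.

How much does the passage cost? A word on convention comes in here: what follows is electronic energy at ωB97M-V/def2-TZVP on geometries from B3LYP-D3(BJ)/def2-SVP in the gas phase wherever nothing else is named, with each barrier counted from the minimum at the reactant end of the path. The products are reached with a reaction energy of 20.8 kcal/mol in electronic energy between the minima at the two ends of the path at ωB97M-V/def2-TZVP//B3LYP-D3(BJ)/def2-SVP in the gas phase. Across the three methods, on the geometries optimised at B3LYP-D3(BJ)/def2-SVP, the saddle point's and those of the minima on both sides, the barrier in electronic energy above the minimum at the reactant end of the path in the gas phase comes to 81.1 kcal/mol at B3LYP-D3(BJ)/def2-SVP, 84.5 kcal/mol at M06-2X/def2-TZVP and 85.7 kcal/mol at ωB97M-V/def2-TZVP. Regarding the height of the climb, the blind forecast of 88.0 kcal/mol for the barrier in electronic energy above the minimum at the reactant end of the path at ωB97M-V/def2-TZVP//B3LYP-D3(BJ)/def2-SVP in the gas phase came out 2.3 kcal/mol too high.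

How far have the bonds come at the top? Throughout, by bond order is meant the Wiberg bond order in the IAO basis, by charge the IAO charge, at B3LYP-D3(BJ)/def2-SVP. For the two bonds to the carbonyl carbon, C2-C5 has made 69% of its change in bond order at the transition state, and C6-C5 has made 56% of its change in bond order. For the two bonds to the hydrogen, N1-H1 has made 44% of its change in bond order, and C2-H1 has made 39% of its change in bond order. Over all of them, the four forming and breaking bonds have made 52% of their change in bond order on average. As to the place of the saddle point along the way, the blind forecast that the transition state would be central holds: this is a central transition state.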